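A: What happens to the atoms in this step, and how do I read its barrier?

B: Start with the drawing: `N#C[C:7]1([N+:8](=[O:9])[O-:1])CC[CH2:4]1>>N#C[C:7]1=[CH:4]CC1.[N:8](=[O:9])[OH:1]`. C7 is a carbon of a four-membered ring and bears two groups, a cyano group and a nitro group. Beside it in the ring stands C4, a methylene carbon, with H4 as one of its two hydrogens. In the nitro group, N8 carries a formal plus charge and is joined to C7, to O9 by a double bond, and to O1, which carries a formal minus charge. As drawn, from left to right, this step is a five-centre loss of nitrous acid from a nitroalkane. The H4-C4 bond breaks, and the H4-O1 bond forms. The C7-N8 bond breaks in the same step, and C4-C7 rises to a double bond. The ring product now has that double bond in its four-membered ring, with C7 bearing the cyano group alone and C4 a single hydrogen; in the second product, the former H4 sits on O1 and N8 is uncharged. Harmonic frequencies, geometries and energies all come from B3LYP-D3(BJ)/def2-SVP; an ideal gas, 1 atm, 298.15 K; both barriers are heights above the reactant at its lowest located minimum; throughout this class one molecule passes through the saddle point. The Gibbs free energy of activation is the electronic barrier plus the changes in zero-point energy and thermal enthalpy, plus the entropy term, which is minus the temperature times the change in entropy. A barrier of 39.5 kcal/mol in free energy stands beside this step's electronic barrier of 44.1 kcal/mol: the correction is -4.6 kcal/mol. A median correction of -5.3 kcal/mol comes from 94 counted steps of the class; the range -6.4 kcal/mol to -4.5 kcal/mol covers four of five; the step told here lies inside that range. With only the electronic barrier of a further step in hand: take off 5.3 kcal/mol, keep 1.1 kcal/mol as margin; at least four of five counted steps lay inside. Here: 44.1 kcal/mol less 5.3 kcal/mol leaves 38.8 kcal/mol, against 39.5 kcal/mol computed: 0.7 kcal/mol apart, inside the margin.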